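On the left of `COC(=O)[CH:2]=[N+:8]=[N-:1].COC[C:7](C)=[S:4]>>COC[C@@:7]1(C)[N:1]=[N:8][C@@H:2](C(=O)OC)[S:4]1`, C2 carries a hydrogen and an ester group and is doubly bonded to N8, which bears a formal positive charge. N8 is also joined to the terminal N1, which bears a formal negative charge. In the other partner, C7 carries a methyl group and a methoxymethyl group and is doubly bonded to S4.

The step drawn here, read from left to right, is a 1,3-dipolar cycloaddition of a diazo compound to a thiocarbonyl group.

Read across the arrow, the drawing pairs the ends of the two partners: S4 goes to C2, and N1 goes to C7. Two bonds form, C2-S4 and N1-C7. C2-N8 drops to a single bond, and S4-C7 drops to a single bond. The drawn product is a five-membered ring of C7, N1, N8, C2 and S4, with a double bond between N1 and N8 and no formal charges left. The ester group stays on C2, and the methyl and methoxymethyl groups stay on C7. Each of these two ring carbons now bears four different groups.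

The drawing leaves the path itself open. For the path, energies are given in electronic energy at B3LYP-D3(BJ)/def2-SVP in the gas phase, unless something else is named, and a barrier is counted from the complex of the two partners. For the bonds, by bond order is meant the Wiberg bond order in the IAO basis.

The atoms to watch are the pairs C2 with S4 and N1 with C7. Where does the transition state lie? The transition state comes at 47% of the stretch of the path in which the bonds change. At that place C2-S4 and N1-C7 are the two distances to read. 47% into the stretch of the path in which the bonds change, the electronic energy at B3LYP-D3(BJ)/def2-SVP in the gas phase stands at 14.4 kcal/mol above the complex of the two partners; C2-S4 is 2.45 Å long (bond order 0.33), N1-C7 is 2.16 Å long (0.34).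

How high is this saddle point? The calculation finds a barrier in electronic energy above the complex of the two partners at B3LYP-D3(BJ)/def2-SVP in the gas phase that comes to 14.4 kcal/mol. Beside it stands a barrier in electronic energy above the complex of the two partners at ωB97M-V/def2-TZVP//B3LYP-D3(BJ)/def2-SVP in the gas phase that comes to 16.1 kcal/mol.

How far have C2-S4 and N1-C7 come by this point, counted in bond order? The two forming bonds have made 34% of their change in bond order at the transition state, on average: by that measure (under 40% early, over 60% late) it is early; where it lies on the way, in per cent of the stretch, is another measure.

Do C2-S4 and N1-C7 change together or one after the other? Along the path C2-S4 and N1-C7 change together. At the saddle point itself, N1-C7 and C2-S4 are about equally far along at the transition state. Bond by bond, C2-S4 is half changed at 57% of the stretch of the path in which the bonds change, and N1-C7 is half changed at 58% of that stretch.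

Then C2-S4 and N1-C7 come up once more. 96% into the stretch of the path in which the bonds change, the electronic energy at B3LYP-D3(BJ)/def2-SVP in the gas phase stands at 9.1 kcal/mol below the complex of the two partners; C2-S4 is 1.95 Å long (bond order 0.89), N1-C7 is 1.57 Å long (0.91).

The point at 96% of that stretch is not the path's end: its energy stands 5.1 kcal/mol above the minimum at the product end of the path. The whole step carries a reaction energy in electronic energy between the minima at the two ends of the path at B3LYP-D3(BJ)/def2-SVP in the gas phase that comes to -14.2 kcal/mol.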